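`C[CH:1]=[C:9]=O.BrC=[C:2]=[O:7]`

Two bonds have to be made between the reacting molecules, C1-C2 and C9-O7, and as drawn no bond breaks outright; in the same step, C1-C9 drops to a single bond and C2-O7 drops to a single bond. In labelled form the reaction is `C[CH:1]=[C:9]=O.BrC=[C:2]=[O:7]>>C[C@H:1]1[C:9](=O)[O:7]/[C:2]1=C\Br`. One reactant is methylketene, `C[CH:1]=[C:9]=O`. Its central carbon is C9, which is doubly bonded to C1 and to an unlabelled oxygen atom. Its terminal carbon is C1, which bears a methyl group and one hydrogen. The other reactant is bromoketene, `BrC=[C:2]=[O:7]`. Its central carbon is C2, which is doubly bonded to O7 and to an unlabelled terminal carbon. That terminal carbon bears a bromine atom and one hydrogen. The methyl group therefore sits directly on a reacting atom, C1, whereas the bromine atom sits on the carbon next to the reacting atom C2. Neither C9 nor C2 carries a substituent of its own.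

The product is `C[C@H:1]1[C:9](=O)[O:7]/[C:2]1=C\Br`. It contains a four-membered ring. This ring runs from C1 through C9, O7 and C2 and back to C1, with C1 and C9 coming from methylketene and C2 and O7 from bromoketene. O7 is the ring oxygen, and it stands between C9 and C2. C9 carries the unlabelled oxygen of methylketene as an exocyclic carbonyl group. C2 carries the bromine-bearing carbon through an exocyclic double bond, so the bromine atom and its hydrogen end up on a carbon outside the ring. The methyl group and its hydrogen remain on C1, which is drawn as a stereocentre in the product.

This reaction's class has a card, which rests on 47 reactions of our own computing; each is, as drawn, a [2+2] cycloaddition of two ketenes to a 4-alkylidene beta-lactone (the diketene type), and has a path that joins its two ends; all of them pair two ketenes with at most one group each, and have a halogen as their varied group. At ωB97M-V/def2-TZVP//B3LYP-D3(BJ)/def2-SVP in the gas phase, all energies are electronic; a barrier counts from the separated molecules. Eight of ten barriers of the card lie between 9.3 kcal/mol and 18.6 kcal/mol; the median is 13.7 kcal/mol. As an estimate for a member left out, the median of the others has a mean absolute error of 2.9 kcal/mol; for 40% of the members it lies within two kcal/mol. Made without this reaction, the estimate is 13.8 kcal/mol. The barrier from the calculation itself is 12.3 kcal/mol. Among the card's barriers this one lies inside the span that holds eight of ten. The estimate is 1.5 kcal/mol too high; this miss is smaller than the card's mean error, 2.9 kcal/mol. At the saddle point, C1-C2 measures 1.64 Å to 1.92 Å in eight of ten of the card's reactions, 1.79 Å by the card's estimate and 1.68 Å in the calculation; C9-O7 measures 2.35 Å to 2.60 Å in eight of ten of the card's reactions, 2.45 Å by the card's estimate and 2.44 Å in the calculation. The saddle point is central, judged by how far the bond changes have come.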